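A: Read off `COC[C:8](/[CH:4]=[CH:7]\[CH:3]=[CH2:2])=[CH2:5]>>COC[C:8]1=[CH:4][CH:7]=[CH:3][CH2:2][CH2:5]1`, the one new bond is C2-C5, and no bond breaks. C2-C3 drops to a single bond, C7-C4 drops to a single bond and C8-C5 drops to a single bond. C3-C7 rises to a double bond and C4-C8 rises to a double bond.

B: Then the chain of six carbons closes on itself through its two methylene ends, C2 and C5?

A: Yes, and a ring of six carbons results, with the methoxymethyl group still on C8. As drawn, from left to right, this step is a 6 pi electrocyclic ring closure.

B: At which level were the structures found, and how are energies counted?

A: Here the level is B3LYP-D3(BJ)/def2-SVP in the gas phase, energies are told in electronic energy and a barrier is measured from the reactant at its lowest located minimum, save where something else is named. The saddle point and the minima on both sides were optimised at B3LYP-D3(BJ)/def2-SVP, and every other level is a single point on those geometries.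

B: Then the open questions are these. How high is the barrier at each level, and how far apart do the levels put it? Take the differences before the barriers themselves. What does the level with another functional on the same basis set do?

A: From B3LYP-D3(BJ)/def2-SVP to PBE0-D3(BJ)/def2-SVP//B3LYP-D3(BJ)/def2-SVP the barrier, counted from the reactant at its lowest located minimum, falls by 1.7 kcal/mol; both barriers are in electronic energy in the gas phase.

B: And the next functional on that basis set?

A: From B3LYP-D3(BJ)/def2-SVP to ωB97X-D/def2-SVP//B3LYP-D3(BJ)/def2-SVP the barrier, counted from the reactant at its lowest located minimum, moves by 1.0 kcal/mol: the two values count as about the same; both barriers are in electronic energy in the gas phase.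

B: Keep that functional and change the basis set.

A: From B3LYP-D3(BJ)/def2-SVP to ωB97X-D/6-311+G(d,p)//B3LYP-D3(BJ)/def2-SVP the barrier, counted from the reactant at its lowest located minimum, rises by 1.4 kcal/mol; both barriers are in electronic energy in the gas phase.

B: One functional remains, and it comes with two basis sets. What of the one we have just used?

A: From B3LYP-D3(BJ)/def2-SVP to M06-2X/6-311+G(d,p)//B3LYP-D3(BJ)/def2-SVP the barrier, counted from the reactant at its lowest located minimum, rises by 1.1 kcal/mol; both barriers are in electronic energy in the gas phase.

B: And the other basis set?

A: From B3LYP-D3(BJ)/def2-SVP to M06-2X/def2-TZVP//B3LYP-D3(BJ)/def2-SVP the barrier, counted from the reactant at its lowest located minimum, rises by 1.6 kcal/mol; both barriers are in electronic energy in the gas phase.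

B: Now the barriers themselves, in the same order, opening with the level of the geometry.

A: This step has a barrier that comes to 25.5 kcal/mol in electronic energy above the reactant at its lowest located minimum at B3LYP-D3(BJ)/def2-SVP in the gas phase. Next stands a barrier that comes to 23.8 kcal/mol in electronic energy above the reactant at its lowest located minimum at PBE0-D3(BJ)/def2-SVP//B3LYP-D3(BJ)/def2-SVP in the gas phase. Then comes a barrier that comes to 26.5 kcal/mol in electronic energy above the reactant at its lowest located minimum at ωB97X-D/def2-SVP//B3LYP-D3(BJ)/def2-SVP in the gas phase. After it stands a barrier that comes to 26.9 kcal/mol in electronic energy above the reactant at its lowest located minimum at ωB97X-D/6-311+G(d,p)//B3LYP-D3(BJ)/def2-SVP in the gas phase. The list goes on with a barrier that comes to 26.6 kcal/mol in electronic energy above the reactant at its lowest located minimum at M06-2X/6-311+G(d,p)//B3LYP-D3(BJ)/def2-SVP in the gas phase. It closes with a barrier that comes to 27.1 kcal/mol in electronic energy above the reactant at its lowest located minimum at M06-2X/def2-TZVP//B3LYP-D3(BJ)/def2-SVP in the gas phase.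

B: What about the product end of the step, taking the levels in that order once again?

A: The calculation opens with a -20.3 kcal/mol reaction energy in electronic energy between the reactant and the product, each at its lowest located minimum at B3LYP-D3(BJ)/def2-SVP in the gas phase. Next stands a -26.2 kcal/mol reaction energy in electronic energy between the reactant and the product, each at its lowest located minimum at PBE0-D3(BJ)/def2-SVP//B3LYP-D3(BJ)/def2-SVP in the gas phase. Then comes a -25.8 kcal/mol reaction energy in electronic energy between the reactant and the product, each at its lowest located minimum at ωB97X-D/def2-SVP//B3LYP-D3(BJ)/def2-SVP in the gas phase. After it stands a -23.3 kcal/mol reaction energy in electronic energy between the reactant and the product, each at its lowest located minimum at ωB97X-D/6-311+G(d,p)//B3LYP-D3(BJ)/def2-SVP in the gas phase. The list goes on with a -22.0 kcal/mol reaction energy in electronic energy between the reactant and the product, each at its lowest located minimum at M06-2X/6-311+G(d,p)//B3LYP-D3(BJ)/def2-SVP in the gas phase. It closes with a -21.5 kcal/mol reaction energy in electronic energy between the reactant and the product, each at its lowest located minimum at M06-2X/def2-TZVP//B3LYP-D3(BJ)/def2-SVP in the gas phase.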